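Trust nothing yet; read the drawing. At the reactant end of the path there are two partners, `C#[N+][S-]` and `CC(C)=Cc1cccc(Cl)c1`, and the step as drawn is `[CH:2]#[N+:4][S-:5].C[C:8](C)=[CH:7]c1cccc(Cl)c1>>C[C:8]1(C)[S:5][N:4]=[CH:2][C@H:7]1c1cccc(Cl)c1`.

As drawn, from left to right, this step is a 1,3-dipolar cycloaddition of a nitrile sulfide to an alkene.

In the three-atom partner, C2 carries one hydrogen and is drawn with a triple bond to N4. N4 carries the formal positive charge, and S5, bonded to N4, carries the formal negative one. C2 and S5 are the two ends of this chain. In the other partner, C7 carries one hydrogen and the chlorine-bearing benzene ring, and it is drawn with a double bond to C8, which carries two methyl groups. C7 and C8 are the two ends of that double bond. Each new bond joins an end of one partner to an end of the other.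

Two bonds form: C2-C7 and S5-C8 are the new bonds. C7-C8 drops to a single bond. C2-N4 is drawn triple on the left and double on the right. The drawn product `CC1(C)SN=C[C@H]1c1cccc(Cl)c1` has a five-membered ring of sulfur, nitrogen and three carbons.

Heights and distances have to come from the calculation. Unless something else is named, an energy here is an electronic energy at B3LYP-D3(BJ)/def2-SVP in the gas phase, and a barrier is counted from the complex of the two partners. By bond order is meant the Wiberg bond order in the IAO basis.

How long are C2-C7 and S5-C8 on the way to the top? 24% into the stretch of the path in which the bonds change, the electronic energy at B3LYP-D3(BJ)/def2-SVP in the gas phase stands at 12.9 kcal/mol above the complex of the two partners; C2-C7 is 2.26 Å long (bond order 0.24), S5-C8 is 2.88 Å long (0.18).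

Where does the transition state lie? The transition state comes at 27% of the stretch of the path in which the bonds change. Judged by how far the bond changes have come, the transition state is early.

How high is it? The climb comes out as a barrier of 13.0 kcal/mol in electronic energy above the complex of the two partners at B3LYP-D3(BJ)/def2-SVP in the gas phase. Right beside it stands a barrier of 16.1 kcal/mol in electronic energy above the complex of the two partners at ωB97M-V/def2-TZVP//B3LYP-D3(BJ)/def2-SVP in the gas phase. Along the path the bonds change in one stage.

Back to the labels: in the drawn ring C7 sits between C2 and C8, and C8 sits between C7 and S5. What do C2-C7 and S5-C8 measure past the top? 73% into the stretch of the path in which the bonds change, the electronic energy at B3LYP-D3(BJ)/def2-SVP in the gas phase stands at 12.2 kcal/mol below the complex of the two partners; C2-C7 is 1.58 Å long (bond order 0.92), S5-C8 is 2.45 Å long (0.70).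

At 73% of that stretch the path is not yet at its end: the energy there lies 24.0 kcal/mol above the minimum at the product end of the path. The calculation finds a -36.2 kcal/mol reaction energy in electronic energy between the minima at the two ends of the path at B3LYP-D3(BJ)/def2-SVP in the gas phase. B3LYP-D3(BJ)/def2-SVP puts this step's reaction energy too high: on the same geometries ωB97M-V/def2-TZVP gives -45.5 kcal/mol.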